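I start with the drawing: `CC[N-:3]/[N+:7](C)=[N:2]/C.C[C:6]#[CH:1]>>CC[N:3]1[N:7](C)[N:2](C)[C:6](C)=[CH:1]1`. I read the groups. N3 carries an ethyl group and the formal negative charge. N7, the middle nitrogen, carries a methyl group and the formal positive charge. N2 carries a methyl group. The alkyne end C1 carries a hydrogen. C6 carries the group that varies. Two bonds form, N2-C6 and N3-C1. A ring of five atoms closes. N2-N7 drops to a single bond, and C1-C6 drops from a triple to a double bond.

Now the one change. The partner `CC[N-]/[N+](C)=N/C` is common to both members. The methyl member takes `[CH:1]#[C:6]C`. The trifluoromethyl member takes `[CH:1]#[C:6]C(F)(F)F`. The group sits directly on C6. C6 is a reacting atom.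

The forecaster reasoned that the anionic end and the alkyl groups would give a partner with a high-lying occupied orbital. The forecaster reasoned that such a partner would react fastest with an alkyne of low unoccupied orbital. It reasoned that a methyl group on C6 would raise that orbital slightly. The forecaster expected the trifluoromethyl group to pull that orbital down substantially. It thought that this group would also stabilize the charge passing to the alkyne, while a methyl group would destabilize it. The forecaster expected the lower barrier for the trifluoromethyl member, and it guessed a figure for the gap.

Energies are given in electronic energy at ωB97M-V/def2-TZVP//B3LYP-D3(BJ)/def2-SVP in the gas phase, unless something else is named, and a barrier is counted from the separated molecules. On the direction of the effect, the blind forecast that the trifluoromethyl member would have the lower barrier holds: the barrier in electronic energy above the separated molecules at ωB97M-V/def2-TZVP//B3LYP-D3(BJ)/def2-SVP in the gas phase for the trifluoromethyl member, 19.2 kcal/mol, is lower than that for the methyl member, 28.3 kcal/mol. The blind forecast of 5.0 kcal/mol for the gap by which the trifluoromethyl member would lie below the other, both barriers taken in electronic energy above the separated molecules at ωB97M-V/def2-TZVP//B3LYP-D3(BJ)/def2-SVP in the gas phase, came out 4.1 kcal/mol too small. In the calculation, the barrier in electronic energy above the separated molecules at ωB97M-V/def2-TZVP//B3LYP-D3(BJ)/def2-SVP in the gas phase of the methyl member lies 9.1 kcal/mol above that of the trifluoromethyl member. Another pair of barriers stands beside it: the barrier in electronic energy above the separated molecules at B3LYP-D3(BJ)/def2-SVP in the gas phase for the methyl member, 23.5 kcal/mol, is higher than that for the trifluoromethyl member, 14.0 kcal/mol.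

Now the saddle points. The group stands on C6. The bond I ask about now is N2-C6. N2-C6 at the transition state of the trifluoromethyl member, 2.32 Å, is longer than that bond at the transition state of the methyl member, 2.26 Å. Then N3-C1. The bond orders are of Wiberg's kind, in the IAO basis, at B3LYP-D3(BJ)/def2-SVP. Across the two members, the two members are about the same in the N3-C1 distance, the mean share of their change in bond order that the two forming bonds have made and the synchronicity, all at the transition state. Within each member I set the two forming bonds side by side. N3-C1 at the transition state of the trifluoromethyl member, 2.08 Å, is shorter than N2-C6, 2.32 Å, and N2-C6 at the transition state of the methyl member, 2.26 Å, is longer than N3-C1, 2.08 Å. The transition state is early in both members.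

Where does the step end? The reaction energy in electronic energy between the separate, relaxed molecules of the two sides at ωB97M-V/def2-TZVP//B3LYP-D3(BJ)/def2-SVP in the gas phase for the methyl member, -53.5 kcal/mol, is higher than that for the trifluoromethyl member, -60.3 kcal/mol.

Does the N2-C6 distance go along with the barrier here? In this pair the lower barrier in electronic energy above the separated molecules at ωB97M-V/def2-TZVP//B3LYP-D3(BJ)/def2-SVP in the gas phase goes with the longer N2-C6 distance at the transition state.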